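Which groups stand at the reacting atoms? The step as drawn is `Brc1ccc([S@:4]([S:7][CH3:9])=[O:5])cc1>>[CH2:9]=[S:7].Brc1ccc([S:4][OH:5])cc1`. As drawn, from left to right, this step is a syn elimination of a thiosulfinate over five centres, giving a thiocarbonyl compound and a sulfenic acid.

S4 carries three partners on the left: a benzene ring with a bromine para to S4, the oxygen O5, and the sulfur S7. S4 is drawn as a stereocentre. S7 links S4 to C9, a methyl carbon, and H9 is one of the three hydrogens on C9.

What are the molecules on each side? The left side is one molecule, the thiosulfinate, with a sulfur-sulfur bond between S4 and S7. The right side holds two molecules. One is thioformaldehyde, with S7 joined to C9 and two hydrogens on C9. The other is the sulfenic acid, in which S4 bears the bromophenyl ring and O5, and O5 bears the former H9.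

Which bonds are new and which are gone? H9-O5 forms. H9-C9 breaks, and H9 passes from C9 to O5. S7-S4 breaks, and S7 leaves S4 with C9 still attached. C9-S7 rises to a double bond. The sulfur-oxygen bond at S4 is drawn double on the left and single on the right.

All energies are electronic energies in the gas phase; the geometries come from B3LYP-D3(BJ)/def2-SVP and stay the same at both levels; each reaction energy is taken between the separate, relaxed molecules of the two sides.

The reaction energy of this step is 24.6 kcal/mol at M06-2X/def2-TZVP, 26.1 kcal/mol at ωB97M-V/def2-TZVP: a shift of +1.5 kcal/mol.

For this class (83 counted steps), the shift has a median of +1.5 kcal/mol, eight of ten from +0.9 kcal/mol to +2.0 kcal/mol; this step, one of those counted, lies inside that span.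

For a further step in this class, its reaction energy at M06-2X/def2-TZVP plus 1.5 kcal/mol stands for the one at ωB97M-V/def2-TZVP, with a margin of 0.6 kcal/mol, that span's farthest reach from its median; such a margin covers the move from one level to the other and says nothing of the error left at the second.

On this step 24.6 kcal/mol plus 1.5 kcal/mol gives 26.1 kcal/mol, which is the value computed at ωB97M-V/def2-TZVP to the tenth.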